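In `COC(OC)/[N:2]=[CH:4]/[CH:7]=[C:8](C)[CH3:5]>>COC(OC)[NH:2]/[CH:4]=[CH:7]\[C:8](C)=[CH2:5]` the bond to be made is H5-N2 and the bond to be broken is H5-C5. As drawn, from left to right, this step is a [1,5] sigmatropic shift of hydrogen from a methyl group, cis to the imine carbon and facing the lone pair of nitrogen, to the nitrogen of a 1-azadiene, giving a dienamine. The reactant `COC(/[N:2]=[CH:4]/[CH:7]=[C:8](C)[CH3:5])OC` carries its reacting atoms in an open chain, N2, C4, C7, C8, C5, with the two double bonds C4-N2 and C8-C7 joined through the single bond C7-C4. At one end of this chain stands N2, which bears no hydrogen; its substituent is a dimethoxymethyl group, a carbon with one hydrogen and two methoxy groups. C4 and C7 each carry one hydrogen. C8 carries a second methyl group beside C5. At the other end stands C5, a methyl carbon with three hydrogens, one of which is H5. In the product `[CH2:5]=[C:8](C)/[CH:7]=[CH:4]\[NH:2]C(OC)OC`, the former H5 sits on N2 in a new N-H bond, and N2 now has three single bonds, to the former H5, to C4 and to the dimethoxymethyl carbon. C5 is a methylene end with two hydrogens. C5-C8 rises to a double bond, and C7-C4 rises to a double bond. C8-C7 drops to a single bond, and C4-N2 drops to a single bond. In the steps of this class one molecule passes through the saddle point; either barrier is a height above the reactant at its lowest located minimum; energies, harmonic frequencies and geometries are from B3LYP-D3(BJ)/def2-SVP, the gas ideal, 1 atm, 298.15 K. Three terms lead from the electronic barrier to the free energy of activation: zero-point energy, thermal enthalpy, and minus the temperature times the entropy, each as a change. For this step the calculation gives 26.0 kcal/mol in electronic energy and 23.9 kcal/mol in free energy: its correction is -2.1 kcal/mol. 193 steps of the class are counted: their median correction is -1.8 kcal/mol, and four of five run from -2.2 kcal/mol to -1.2 kcal/mol; this step's correction lies inside that range. Take 1.8 kcal/mol off a further step's electronic barrier to estimate its barrier in free energy; of the class's counted steps at least four in five lay within the margin, 0.6 kcal/mol. What the median correction gives here, 24.2 kcal/mol, misses the computed 23.9 kcal/mol by 0.3 kcal/mol: inside the margin.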